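The question is which bonds change in the step `Clc1ccc([C@H:9]([CH2:4][CH:6]=[CH2:7])[CH:3]=[CH2:1])cc1>>Clc1ccc(/[CH:9]=[CH:3]/[CH2:1][CH2:7][CH:6]=[CH2:4])cc1`, and how high its barrier stands.

C7-C1 forms and C4-C9 breaks. C6-C4 rises to a double bond, C9-C3 rises to a double bond, C7-C6 drops to a single bond and C3-C1 drops to a single bond. All six changes can be read from the two structures. In the reactant, C9 is a stereocentre that carries a hydrogen, the para-chlorophenyl ring, a vinyl group made of C3 and C1, and an allyl group running through C4, C6 and C7. Read from one end, the reacting chain is C1, C3, C9, C4, C6, C7, with a double bond between C1 and C3, a double bond between C6 and C7, and single bonds along the rest. C1 and C7 are the two methylene ends of this chain, and the new bond C7-C1 joins them. C4-C9 is the middle bond of the chain, and it breaks. This is a Cope rearrangement. At the saddle point these reacting atoms form a ring of six atoms in a chair shape.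

In the product the chain reads C9, C3, C1, C7, C6, C4. C9 now carries its hydrogen and the chlorophenyl ring and is doubly bonded to C3, so the stereocentre of the reactant is gone. The double bond between C9 and C3 is drawn trans and stands directly on the ring. C1 and C7 are now neighbouring methylene groups, and C4, a methylene group on C9 in the reactant, is now the terminal carbon of a vinyl group with C6. The chlorine and the ring keep their bonds throughout. Each side of the arrow has two carbon-carbon double bonds outside the ring, and all six bond changes belong to one step.

Energies are electronic, at B3LYP-D3(BJ)/def2-SVP; the barrier is counted from the minimum at the reactant end of the path; each number in a solvent rests on single points at the gas-phase geometries and is set against the gas phase; 0.5 kcal/mol or less counts as about the same. For the chair saddle point, the calculation gives a barrier of 27.3 kcal/mol in the gas phase. For acetonitrile, the conductor-like model raises the barrier by 0.5 kcal/mol; SMD raises it by 0.2 kcal/mol: both count as about the same as in the gas phase. For toluene, the conductor-like model raises the barrier by 0.3 kcal/mol; SMD lowers it by 0.2 kcal/mol: both count as about the same as in the gas phase. Between the two solvents in the conductor-like model the barrier differs by 0.2 kcal/mol, which counts as about the same. The charges are IAO charges. The labelled atoms are the six chain carbons C1, C3, C9, C4, C6 and C7 as drawn, and at them C7-C1 forms, C4-C9 breaks, C6-C4 rises to a double bond, C9-C3 rises to a double bond, C7-C6 drops to a single bond and C3-C1 drops to a single bond. The labelled atoms bear about as much charge, whatever its sign, at the transition state as at the reactant end of the path. Of every 100 steps computed alike whose labelled atoms bear about as much charge, signs aside, at the transition state, acetonitrile in the conductor-like model lowers the barrier in 51, leaves it about the same in 33 and raises it in 16: this step is one of the 33 with about the same barrier; in SMD acetonitrile leaves this step's barrier about the same. B3LYP-D3(BJ)/def2-SVP puts this step's gas-phase barrier too low: on the same geometries ωB97M-V/def2-TZVP gives 34.9 kcal/mol.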